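`C[C:7](=[O:5])[C:9](N)=O`

The bond O5-C9 has to be made and the bond C7-C9 broken in `C[C:7](=[O:5])[C:9](N)=O>>C[C-:7]=[O+:5][C:9](N)=O`: how high is the barrier of this step in two kinds of calculation, and what allowance does a next step of its class need? Sorted by what happens to the bonds, this step stands with steps that start from one molecule, from two public data sets, recomputed alike, in which likewise a carbon-oxygen bond forms and a carbon-carbon bond breaks. Membership goes by the changing bonds and by which of them share an atom, not by what else the molecule bears; the largest member has 9 non-hydrogen atoms. The reactant is pyruvamide, an open chain in which a ketone is joined directly to a primary amide. C7 is the ketone carbon: it carries a methyl group, the doubly bonded O5 and C9. C9 is the amide carbon: it carries an amino group, its own carbonyl oxygen and C7. The two carbonyl carbons are neighbours, and the link between them, C7-C9, is the bond that breaks. O5 stands one bond from C7 and two bonds from C9, and it is the atom that takes up the new bond to C9. At the saddle point C7, O5 and C9 are the three atoms of a ring. What is new in the product is the O5-C9 bond: O5 now bears C9 and a formal positive charge and is drawn doubly bonded to C7, while C7, left with its methyl group and O5, bears a formal negative charge. The geometries come from B3LYP-D3(BJ)/def2-SVP; the barriers, electronic energies in the gas phase, count from the minimum at the reactant end of the path. The barrier of this step: 81.3 kcal/mol at B3LYP-D3(BJ)/def2-SVP; 78.0 kcal/mol at ωB97M-V/def2-TZVP; the move, -3.3 kcal/mol. Its class, 46 steps computed alike, has a median of -2.4 kcal/mol for that change, with eight of ten from -3.9 kcal/mol to -0.3 kcal/mol: this step lies inside that span. With the median of the class added, the barrier at B3LYP-D3(BJ)/def2-SVP met the one at ωB97M-V/def2-TZVP within 2.1 kcal/mol in eight of ten or more of the counted steps; the same sum and allowance serve for a next step computed alike. Taken as it is, this step's barrier at B3LYP-D3(BJ)/def2-SVP misses the one at ωB97M-V/def2-TZVP by 3.3 kcal/mol; with the median added the sum reads 78.9 kcal/mol and misses by 0.9 kcal/mol: within the allowance. This step is one of the 46 steps counted.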